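Start with the groups around the reacting atoms. In `C[N-:6][N+:2]#[C:9]C(F)(F)F` the carbon C9 carries a trifluoromethyl group and is drawn with a triple bond to N2, which bears the formal positive charge. N6, next to N2, holds a methyl group and the formal negative charge. In `C[C:7](CO)=[CH2:1]` the atom C1 is a plain methylene end, while C7 carries a methyl group and a hydroxymethyl group.

Which bonds must change to reach `C[N:6]1[N:2]=[C:9](C(F)(F)F)[CH2:1][C@:7]1(C)CO`? C9-C1 forms and N6-C7 forms. The drawn structures also show that C9-N2 drops to a double bond and that C1-C7 drops to a single bond. C7 ends with four different neighbours and is a stereocentre in the product.

What does the saddle point look like? The reacting atoms C1, C7, N6, N2 and C9 form a ring of five atoms there. This structure and the minima on both sides were optimised at B3LYP-D3(BJ)/def2-SVP in the gas phase.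

How high is the climb from the two molecules to this saddle point? A convention comes before any energy: what follows is electronic energy at B3LYP-D3(BJ)/def2-SVP in the gas phase wherever nothing else is named, with each barrier counted from the separated molecules. For the geometry's own level the calculation finds a 1.0 kcal/mol barrier in electronic energy above the separated molecules at B3LYP-D3(BJ)/def2-SVP in the gas phase. The energy of the whole step there is a -71.2 kcal/mol reaction energy in electronic energy between the separate, relaxed molecules of the two sides at B3LYP-D3(BJ)/def2-SVP in the gas phase.

What does a single point at another level give on the same structures? Taking first the one with the basis set of plainer name, the result is a 4.0 kcal/mol barrier in electronic energy above the separated molecules at M06-2X/6-31G(d)//B3LYP-D3(BJ)/def2-SVP in the gas phase. As for the shift, going from B3LYP-D3(BJ)/def2-SVP to M06-2X/6-31G(d)//B3LYP-D3(BJ)/def2-SVP, in electronic energy in the gas phase, raises the barrier, counted from the separated molecules, by 3.0 kcal/mol. The step as a whole comes out as a -79.3 kcal/mol reaction energy in electronic energy between the separate, relaxed molecules of the two sides at M06-2X/6-31G(d)//B3LYP-D3(BJ)/def2-SVP in the gas phase.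

And what of the remaining level, whose name adds diffuse and further polarisation functions? Here the single points yield a 5.5 kcal/mol barrier in electronic energy above the separated molecules at M06-2X/6-311+G(d,p)//B3LYP-D3(BJ)/def2-SVP in the gas phase. The step as a whole has a -75.9 kcal/mol reaction energy in electronic energy between the separate, relaxed molecules of the two sides at M06-2X/6-311+G(d,p)//B3LYP-D3(BJ)/def2-SVP in the gas phase. Against the geometry's own level, going from B3LYP-D3(BJ)/def2-SVP to M06-2X/6-311+G(d,p)//B3LYP-D3(BJ)/def2-SVP, in electronic energy in the gas phase, raises the barrier, counted from the separated molecules, by 4.5 kcal/mol.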